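The question is which bonds the step drawn here makes and breaks, and what each molecule is on its two sides.

On the left of `C/[N:5]=[C:2](C)/[CH:7]=[C:1](/C)[O:9][C:8](C)=O>>C[N:5](/[C:2](C)=[CH:7]\[C:1](C)=[O:9])[C:8](C)=O`, a methyl group sits on each of N5, C2 and C1, an acetyl group sits on O9 through its carbonyl carbon C8, and C7, between C2 and C1, carries one hydrogen.

As drawn, from left to right, this step is a 1,5-shift of an acyl group from oxygen to nitrogen.

The reactant is an open chain with two functions at its ends. N5 is the nitrogen of an imine, double-bonded to C2, and O9 is the single-bonded oxygen of an enol ester, joined to C1 of the carbon-carbon double bond C7-C1. The product is an open chain as well: N5 is the nitrogen of an amide, with three carbon neighbours, namely its methyl carbon, C2 and C8, while C1 and O9 make up the carbonyl group of a methyl ketone.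

On the product side N5-C8 is the new bond, and O9-C8 is gone: C8 passes from O9 to N5. In the same step C2-C7 rises to a double bond and C1-O9 rises to a double bond, while N5-C2 drops to a single bond and C7-C1 drops to a single bond.

Both levels are run on one set of geometries, from B3LYP-D3(BJ)/def2-SVP; reaction energies are differences between the reactant and the product, each at its lowest located minimum; the energies are electronic, in the gas phase.

This step's reaction energy reads -10.2 kcal/mol at B3LYP/def2-SVP and -11.1 kcal/mol at B3LYP-D3(BJ)/def2-SVP: a shift of -0.9 kcal/mol.

Within the class, over 156 counted steps, the shift has its median at -2.9 kcal/mol; -5.6 kcal/mol to -1.0 kcal/mol holds eight of ten; this step, one of those counted, lies over that span.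

Given a further step of the class, take 2.9 kcal/mol off the value at B3LYP/def2-SVP, and the result estimates its reaction energy at B3LYP-D3(BJ)/def2-SVP, with a margin of 2.7 kcal/mol, as far as that span reaches from the median; such a margin covers the move from one level to the other and says nothing of the error left at the second.

Applied to this step, the rule turns -10.2 kcal/mol into -13.1 kcal/mol (less 2.9 kcal/mol), where B3LYP-D3(BJ)/def2-SVP gives -11.1 kcal/mol; 2.0 kcal/mol apart, inside the margin; a step beyond the span's end nearer the median can still lie inside the margin, which is the span's longer side.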